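How close must a carbon radical come to a methylene carbon at the energy peak of this step? The structures come first: `[C@@H]1([C@H](c2cc(OC)cc(OC)c2)[C:9](=[CH2:4])c2cc(cc(c21)OC)OC)c1ccc(OC)cc1.C1CC[CH:5]CC1>>c1(OC)ccc(cc1)[C@@H]1c2c(OC)cc(OC)cc2[C:9]([CH2:4][CH:5]2CCCCC2)[C@H]1c1cc(cc(c1)OC)OC`. The step is an addition of a carbon radical at the methylene end of a vinyl arene.

What has to change? One bond forms, C4-C5, joining the methylene carbon of the substrate to the radical carbon of the cyclohexyl radical. C4-C9 becomes a single bond, and in the product the unpaired electron is drawn on C9. What surrounds these atoms? C4 carries two hydrogens. C9 is bonded to an aromatic ring carbon and to a ring carbon bearing a dimethoxyphenyl group. C5 carries one hydrogen and two ring methylene groups. The substrate holds a five-membered ring fused to a benzene ring with two methoxy groups.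

Two things have to be known about the transition state: how far apart C4 and C5 stand, and what length C4-C9 has there. The optimised structure shows a C4-C5 distance of 2.36 Å at the transition state and a C4-C9 distance of 1.35 Å at the transition state. Against what are these to be read? The structures on either side hold a C4-C9 distance of 1.33 Å in the path's first minimum and a C4-C9 distance of 1.49 Å at the path's product end. The new bond measures a C4-C5 distance of 1.55 Å at the end of the path.

That leaves the energy, and a sceptic asks how it is counted. For the energies, the zero is the partners' complex, in gas-phase electronic energy. Both geometries and energies come from a neural network potential named OrbMol v2. How high is the step? The calculation finds a barrier of 8.0 kcal/mol. And where does the step finish? Its balance is a -27.7 kcal/mol reaction energy, from start to end of the path. The start is one located arrangement of the partners, in one conformer, which need not be the lowest. The potential aims to copy ωB97M-V in def2-TZVPD.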